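In `CCC(=O)[CH2:6][N+:8]#[C-:4]`, the methylene carbon C6 stands between a ketone carbonyl group, whose other side bears an ethyl group, and an isocyano group bound through N8. The product is `CCC(=O)[CH2:6][C:4]#[N:8]`. As drawn, from left to right, this step is a rearrangement of an isocyanide to a nitrile. Besides these two neighbours, C6 bears two hydrogens. In the reactant, N8 carries a formal positive charge and is triply bonded to the terminal carbon C4, which carries a formal negative charge and has no other partner. The product is a ketone with a cyano group on C6. The new bond C6-C4 forms, and C6-N8 breaks. On the product side, C4 stands between C6 and N8, N8 is the terminal atom, and neither atom carries a formal charge. The two levels differ in how the energy is computed, not in the structures: the geometries are those of B3LYP-D3(BJ)/def2-SVP; the energies are electronic, in the gas phase; a reaction energy is the difference between the reactant and the product, each at its lowest located minimum. This step's reaction energy reads -20.6 kcal/mol at B3LYP-D3(BJ)/def2-SVP and -20.9 kcal/mol at ωB97M-V/def2-TZVP: the reaction energy shifts by -0.3 kcal/mol. For this class (192 counted steps), the shift has its median at -0.5 kcal/mol; -0.6 kcal/mol to -0.3 kcal/mol holds eight of ten; this step, one of those counted, lies at the upper end of that span. For a further step in this class, the class's rule gives that step's reaction energy at ωB97M-V/def2-TZVP as the one at B3LYP-D3(BJ)/def2-SVP less 0.5 kcal/mol, usually to within 0.2 kcal/mol, that span's farthest reach from its median; the margin is on the shift between the two levels alone, not on how accurate either level is. On this step: -20.6 kcal/mol less 0.5 kcal/mol gives -21.1 kcal/mol; the value computed at ωB97M-V/def2-TZVP is -20.9 kcal/mol, a gap of 0.2 kcal/mol, inside the margin.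

How often such an estimate holds was counted on some computed cases of the class; for further cases it may hold less often.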